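In `c1coc([C:8]#[CH:3])c1.C1CO[BH:6]O1>>c1coc(/[CH:8]=[CH:3]/[B:6]2OCCO2)c1`, the furan ring is joined through its carbon next to the ring oxygen to C8, the inner carbon of the alkyne, and C3, the terminal carbon, bears one hydrogen. The partner `[BH:6]1OCCO1` is a ring of five atoms, boron, two oxygens and two methylene carbons, in which B6 bears H6 and both ring oxygens. The step drawn here, read from left to right, is a hydroboration of an alkyne by a free monomeric borane, boron and hydrogen adding to one side over four centres. Two bonds form and one breaks. C3-B6 forms between the terminal carbon and boron. C8-H6 forms at the inner carbon, the one that carries the furan ring. B6-H6 breaks. C3-C8 drops from a triple bond to a double bond. In the product `[CH:3](=[CH:8]\c1ccco1)/[B:6]1OCCO1`, C8 bears the former H6 and the furan ring, C3 bears its own hydrogen and the boron ring, and B6 is bonded to C3 and the two ring oxygens. The furan ring and the boron ring stand on opposite sides of the new double bond. B3LYP-D3(BJ)/def2-SVP for energies, geometries and harmonic frequencies alike, ideal gases at 298.15 K and 1 atm each; in this class two molecules meet at the saddle point, and barriers count from the separated molecules. A Gibbs free energy of activation adds to the electronic barrier the changes in zero-point energy, thermal enthalpy and, times minus the temperature, entropy. This step's barrier goes from 34.3 kcal/mol in electronic energy to 46.0 kcal/mol in free energy: by +11.7 kcal/mol. The entropy term alone comes to +12.2 kcal/mol: at the saddle point two molecules move as one unit, and free motion has turned into vibration. Over 126 counted steps of the class: a median correction of +12.8 kcal/mol, +11.2 kcal/mol to +14.2 kcal/mol for four in five; this step's correction lies inside that range. With 12.8 kcal/mol added, the electronic barrier met the barrier in free energy within 1.6 kcal/mol in at least four of five counted steps; the same serves for a further step of the class. 34.3 kcal/mol plus 12.8 kcal/mol makes 47.1 kcal/mol; computed: 46.0 kcal/mol; the gap, 1.1 kcal/mol, lies inside the margin.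

How often such an estimate holds was counted on some computed cases of the class; for further cases it may hold less often.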